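`CCC[C@@H:3]([CH:4]=[CH2:6])[O:9][C:7](C(F)(F)F)=[NH:1]`

What is the barrier of this step, and how does the quoted value depend on the kind of energy?

C3 bears a propyl group and O9, and it is joined to C4, the inner carbon of a vinyl group that ends in C6. O9 links C3 to C7, which carries the trifluoromethyl group and a double bond to N1, and N1 bears one hydrogen. The step as drawn is `CCC[C@@H:3]([CH:4]=[CH2:6])[O:9][C:7](C(F)(F)F)=[NH:1]>>CCC/[CH:3]=[CH:4]/[CH2:6][NH:1][C:7](C(F)(F)F)=[O:9]`.

The step drawn here, read from left to right, is a [3,3]-sigmatropic rearrangement of an allylic imidate to an amide (the Overman type).

N1-C6 forms and O9-C3 breaks. C7-O9 rises to a double bond. C3-C4 rises to a double bond. N1-C7 drops to a single bond. C4-C6 drops to a single bond. At the transition state the reacting atoms form a ring of six atoms in a chair shape.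

The forecaster reasoned that an uncatalysed step on a neutral substrate would be a strenuous thermal process. It thought that the trifluoromethyl group on C7 would weaken O9-C3 and that the chair geometry would keep the barrier from being extreme. It expected the exchange of imidate for amide to make the step strongly downhill, because the carbon-oxygen double bond should be stronger and the nitrogen lone pair should delocalize better into the carbonyl. It reasoned that the new internal trans alkene would add stabilization as well.

Throughout, energies are given in electronic energy at ωB97M-V/def2-TZVP//B3LYP-D3(BJ)/def2-SVP in the gas phase and a barrier is counted from the reactant at its lowest located minimum, unless something else is named.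

Start from the bare electronic energy. The calculation gives a 35.1 kcal/mol barrier above the reactant at its lowest located minimum, in electronic energy at ωB97M-V/def2-TZVP//B3LYP-D3(BJ)/def2-SVP in the gas phase. The blind forecast of 29.0 kcal/mol for the barrier in electronic energy above the reactant at its lowest located minimum at ωB97M-V/def2-TZVP//B3LYP-D3(BJ)/def2-SVP in the gas phase came out 6.1 kcal/mol too low.

Zero-point energy brings a 34.0 kcal/mol barrier above the reactant at its lowest located minimum, in electronic energy with zero-point energy at ωB97M-V/def2-TZVP//B3LYP-D3(BJ)/def2-SVP in the gas phase. Enthalpy then gives a 33.6 kcal/mol barrier above the reactant at its lowest located minimum, in enthalpy at ωB97M-V/def2-TZVP//B3LYP-D3(BJ)/def2-SVP in the gas phase. Free energy comes next, with a 35.1 kcal/mol barrier above the reactant at its lowest located minimum, in free energy (harmonic, 1 atm) at ωB97M-V/def2-TZVP//B3LYP-D3(BJ)/def2-SVP in the gas phase. The treatment of low modes gives a 34.8 kcal/mol barrier above the reactant at its lowest located minimum, in free energy (low modes after Grimme, 1 atm) at ωB97M-V/def2-TZVP//B3LYP-D3(BJ)/def2-SVP in the gas phase.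

The standard state of a free energy fixes the reference concentration of dissolved species, or the reference pressure of a gas, at which that free energy is counted. A concentration as reference gives a 35.1 kcal/mol barrier above the reactant at its lowest located minimum, in free energy (harmonic, 1 M) at ωB97M-V/def2-TZVP//B3LYP-D3(BJ)/def2-SVP in the gas phase. The same reference with the treatment of low modes gives a 34.8 kcal/mol barrier above the reactant at its lowest located minimum, in free energy (low modes after Grimme, 1 M) at ωB97M-V/def2-TZVP//B3LYP-D3(BJ)/def2-SVP in the gas phase.

Where the step leads is the last point. The blind forecast of -19.0 kcal/mol for the reaction energy in electronic energy between the reactant and the product, each at its lowest located minimum at ωB97M-V/def2-TZVP//B3LYP-D3(BJ)/def2-SVP in the gas phase came out 2.9 kcal/mol too low. The step has a -16.1 kcal/mol reaction energy between the reactant and the product, each at its lowest located minimum, in electronic energy at ωB97M-V/def2-TZVP//B3LYP-D3(BJ)/def2-SVP in the gas phase. The path ends on a -24.8 kcal/mol reaction energy between the minima at the two ends of the path, in electronic energy at ωB97M-V/def2-TZVP//B3LYP-D3(BJ)/def2-SVP in the gas phase. The path also shows a -27.4 kcal/mol reaction energy between the minima at the two ends of the path, in electronic energy at B3LYP-D3(BJ)/def2-SVP in the gas phase.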